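What is the difference between the two computed barriers of the step `C[CH:8]([O:2]N)[C:9](C)(C)[OH:4]>>C[CH:8]([OH:4])[C:9](C)(C)[O:2]N`, where does that difference stand among steps of the same kind, and what allowance does it give for a next such step? Sorted by what happens to the bonds, this step stands with steps that start from one molecule, from two public data sets, recomputed alike, in which likewise two carbon-oxygen bonds form and two carbon-oxygen bonds break. The sorting looks at the changing bonds and at which of them share an atom, at nothing beyond in the molecule; the members hold up to 9 non-hydrogen atoms. C9-O2 and C8-O4 have to form, and C9-O4 and C8-O2 have to break. The reactant is an open-chain molecule with no ring, and its two reacting carbons, C8 and C9, are neighbours joined by a carbon-carbon bond. C8 is a secondary carbon: it bears one methyl group, one hydrogen and O2. O2 belongs to an aminooxy group, bonded to C8 on one side and to the nitrogen of the amino group on the other. C9 is a tertiary carbon with no hydrogen: it bears two methyl groups and O4, the oxygen of a hydroxyl group. At the saddle point the reacting atoms C8, O2, C9 and O4 form a ring of four atoms. In the product, C8 bears the hydroxyl oxygen O4 and C9 bears the aminooxy oxygen O2, giving a secondary alcohol with its aminooxy group on the tertiary carbon. Electronic energies in the gas phase, barriers from the minimum at the reactant end of the path; both levels on geometries from B3LYP-D3(BJ)/def2-SVP. 87.4 kcal/mol at M06-2X/def2-TZVP, 81.3 kcal/mol at ωB97M-V/def2-TZVP: this step's barrier moves by -6.1 kcal/mol between the two. The class's own record, 127 steps computed alike: a median move of -5.4 kcal/mol, eight of ten from -6.3 kcal/mol to -3.8 kcal/mol: this step lies inside that span. For a next step computed alike expect the barrier at ωB97M-V/def2-TZVP within 1.6 kcal/mol of its barrier at M06-2X/def2-TZVP plus the class's median: eight of ten or more of the counted steps lay inside. If nothing is added, this step's barrier at M06-2X/def2-TZVP is 6.1 kcal/mol off the one at ωB97M-V/def2-TZVP; once the median is added the distance is 0.7 kcal/mol (the sum: 82.0 kcal/mol): within the allowance. This step is one of the 127 steps counted.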